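Question: for the rearrangement `C[NH:2][NH:5][NH:1][CH:8]=[CH2:4]>>C[NH:2][CH2:4]/[CH:8]=[NH+:1]/[NH-:5]`, where does the transition state lie on the path, in what sequence do the forming and the breaking bond change, and how high is the barrier?

The reactant `[CH2:4]=[CH:8][NH:1][NH:5][NH:2]C` is an open chain. N2 carries a methyl group and a hydrogen and is bonded to N5. N5 is bonded on its other side to N1, and N1 carries the vinyl group, with C8 attached to it and C4 as the terminal methylene end. In the product `C[NH:2][CH2:4]/[CH:8]=[NH+:1]/[NH-:5]` the methylamino nitrogen sits on the former methylene carbon. So N2-C4 forms and N5-N2 breaks. As drawn, C8-C4 drops to a single bond and N1-C8 rises to a double bond. The product is drawn with a positive formal charge on N1 and a negative one on N5. The reacting atoms N2, N5, N1, C8 and C4 close a ring of five atoms at the transition state.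

From the structures alone, the forecaster pictured the lone pair of N2 attacking C4 while the double bond shifts and the electron pair of the breaking bond stays on N5, a mistaken electron count: if that pair stays on N5, the pair for the new bond must come from the enamine double bond, not from N2. The forecaster reasoned that bond making and bond breaking are coupled through the shifting pi system, so it expected a single concerted stage. The forecaster thought that neither bond change would clearly lead, since both would be tied to the same migration of the double bond. The forecaster judged the charge-separated product to be uphill in the gas phase, so the transition state should come late. For the barrier, the forecaster argued that a weak bond between two nitrogens should help, while building the separated charges and, in its picture, turning a lone pair onto what it mistook for a plain alkene carbon (really the electron-rich end of an enamine) should cost energy.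

Now the path itself, from the reactant end. Two conventions come in here: bond orders are Wiberg bond orders in the IAO basis, and unless something else is named, an energy here is an electronic energy at B3LYP-D3(BJ)/def2-SVP in the gas phase, and a barrier is counted from the minimum at the reactant end of the path. The thing to look at near the start of the stretch is the distance from N2 to C4 beside the bond that still ties N2 to N5: at 4% of the stretch of the path in which the bonds change the electronic energy at B3LYP-D3(BJ)/def2-SVP in the gas phase is 31.4 kcal/mol above the minimum at the reactant end of the path, with N2-C4 at 2.14 Å (bond order 0.19), N5-N2 at 1.41 Å (1.06).

Where is the top of the path? The transition state lies at 49% of the stretch of the path in which the bonds change. On its position, the blind forecast that the transition state would be late does not hold: judged by how far the bond changes have come, the transition state is central.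

Beyond the top, the same two bonds are looked at again on the product side: at 74% of the stretch of the path in which the bonds change the electronic energy at B3LYP-D3(BJ)/def2-SVP in the gas phase is 49.9 kcal/mol above the minimum at the reactant end of the path, with N2-C4 at 1.47 Å (bond order 1.00), N5-N2 at 2.12 Å (0.30).

Which of the two bonds moves ahead of the other? N2-C4 reaches half of its change at 29% of the stretch of the path in which the bonds change, whereas N5-N2 reaches half of its change at 57% of that stretch. Turning to the sequence: the blind forecast that the two bonds would change together along the path does not hold: along the path N5-N2 lags behind N2-C4. The forecast that the path would run in one stage holds: along the path the bonds change in one stage.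

How high is the climb? The calculation finds a 55.8 kcal/mol barrier in electronic energy above the minimum at the reactant end of the path at B3LYP-D3(BJ)/def2-SVP in the gas phase. A single-point energy on the same geometries yields a 55.0 kcal/mol barrier in electronic energy above the minimum at the reactant end of the path at ωB97M-V/def2-TZVP//B3LYP-D3(BJ)/def2-SVP in the gas phase. As for the height, the blind forecast of 32.0 kcal/mol for the barrier in electronic energy above the minimum at the reactant end of the path at B3LYP-D3(BJ)/def2-SVP in the gas phase was 23.8 kcal/mol too low.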